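What is there to go on? Only the drawing `C1N(CCC1)Cc1[c:6](c(CN2CCCC2)cc(c1)N)[O-:5].[Br:2][CH2:1]c1ccc(F)cc1>>[c:6]1(c(CN2CCCC2)cc(cc1CN1CCCC1)N)[O:5][CH2:1]c1ccc(F)cc1.[Br-:2]`. On seeing it the forecaster reasoned that O5 would attack C1 from the back as Br2 departed. It pictured the three atoms in roughly one line. The step is an SN2 attack on an alkyl halide by an aryloxide. As drawn, O5-C1 forms and C1-Br2 breaks, and bromide leaves as an anion. What has to be known is how high the barrier stands and how long those two bonds are at the transition state.

How reactive is the attacking oxygen? The forecaster reasoned that the para amino group would make this anion more reactive than plain phenoxide. What about the other partner? The forecaster argued that the neighbouring ring should help the benzylic carbon as an electrophile. It thought that bromide should be a good leaving group.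

What would the energy balance do? The forecaster expected a clearly exothermic step, since a strong carbon-oxygen bond would form. That should favour an early transition state and a low barrier. And what opposes this? The forecaster judged that the two ortho pyrrolidinylmethyl arms should hinder the backside approach. It thought that contacts between the partners might be partly lost at the saddle point. The forecaster concluded that these costs should leave a real barrier.

And the lengths? The forecaster expected C1-Br2 to be stretched moderately beyond its normal value at the transition state. It expected O5-C1 to be long there compared with a finished ether bond.

What can answer these questions? Behind both geometries and energies stands a neural network potential, OrbMol v2. Throughout, the zero is the complex of both partners, in gas-phase electronic energy, where nothing else is named. How high is the barrier? The calculation arrives at a barrier that comes to 9.3 kcal/mol. The blind guess of 9.0 kcal/mol for the barrier lies 0.3 kcal/mol under the calculated value. The path was traced from one initial conformer.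

How far does C1-Br2 reach? The reactant shows C1-Br2 at 1.99 Å at the path's reactant end, and the saddle point shows C1-Br2 measuring 2.42 Å at the saddle. The guess of 2.35 Å for C1-Br2 is 0.07 Å shorter than the calculated value.

Two further questions need a definition. GFN2-xTB supplied charges and Wiberg bond orders. Has charge moved between the partners? The substrate has given up charge at the transition state, and the fluorobenzyl bromide has taken up charge at the transition state. What bond orders does the saddle point carry? The computed structure shows a bond order of 0.26 for O5-C1 at the saddle, a bond order of 0.48 for C1-Br2 and a bond order of 1.30 for C6-O5.

That leaves O5-C1, the new bond. The product shows an O5-C1 separation of 1.46 Å in the path's last minimum, and the saddle point shows O5-C1 of length 2.13 Å in the transition structure. The guess of 2.05 Å for O5-C1 is 0.08 Å shorter than the calculated value. The potential mimics ωB97M-V in def2-TZVPD.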